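`COC(OC)[CH2:1][C:6]Cl`

One group differs, and I start there: C1 carries a dimethoxymethyl group in one reactant and a trifluoromethyl group in the other. Everything else is the same. I write out the dimethoxymethyl member: `COC(OC)[CH2:1][C:6]Cl>>COC(OC)/[CH:1]=[CH:6]\Cl`. Then the trifluoromethyl member: `FC(F)(F)[CH2:1][C:6][Cl:8]>>FC(F)(F)/[CH:1]=[CH:6]\[Cl:8]`.

Now I read the drawings. C6 is bonded to chlorine and to C1, and to nothing else. H1 starts on C1 and ends on C6. So H1-C1 breaks, H1-C6 forms, and C1-C6 rises to a double bond. The varied group stands directly on C1. That atom loses its hydrogen, so the change sits on a reacting atom and I am not looking at a remote substituent.

I have four questions. What does the swap do to the barrier? How far have H1-C1 and H1-C6 changed at the saddle point? What charge sits on C1 there? Where does each step end?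

I take the barrier now, and I need its convention: barriers are counted from the minimum at the reactant end of the path; unless something else is named they are given in electronic energy, in the gas phase, at ωB97M-V/def2-TZVP//B3LYP-D3(BJ)/def2-SVP. From the dimethoxymethyl member to the trifluoromethyl member the barrier in electronic energy above the minimum at the reactant end of the path at ωB97M-V/def2-TZVP//B3LYP-D3(BJ)/def2-SVP in the gas phase goes up by 4.5 kcal/mol, from 11.5 kcal/mol to 16.0 kcal/mol.

I commit to that and turn to the saddle points. For these I fix the meaning of my terms: by bond order is meant the Wiberg bond order in the IAO basis, by charge the IAO charge, at B3LYP-D3(BJ)/def2-SVP. Where does each saddle point stand on its path? The transition state is central in both members.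

I take H1-C1 now, the bond on the carbon with the group, then H1-C6. For this shifting hydrogen and its new carbon partner, the two members are about the same in the mean share of their change in bond order that the two forming and breaking bonds have made, the charge on H1, the charge on C6 and the synchronicity, all at the transition state.

That leaves C1 itself, the atom that carries the change. The charge on C1 at the transition state of the dimethoxymethyl member, -0.15 e, is more positive than that at the transition state of the trifluoromethyl member, -0.20 e.

Now the end of the path. Each product has chlorine and hydrogen on C6, and the varied group on C1. The reaction energy in electronic energy between the minima at the two ends of the path at ωB97M-V/def2-TZVP//B3LYP-D3(BJ)/def2-SVP in the gas phase for the dimethoxymethyl member, -56.2 kcal/mol, and that for the trifluoromethyl member, -56.3 kcal/mol, are about the same.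

I close by looking at both barriers again, this time with the method that built the structures. That method has a barrier of 11.8 kcal/mol in electronic energy above the minimum at the reactant end of the path at B3LYP-D3(BJ)/def2-SVP in the gas phase for the dimethoxymethyl member. Beside it stands a barrier of 15.6 kcal/mol in electronic energy above the minimum at the reactant end of the path at B3LYP-D3(BJ)/def2-SVP in the gas phase for the trifluoromethyl member.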